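Start with the groups around the reacting atoms in `C[Si](C)(C)C[CH2:1][CH2:7][S@:2](C)=[O:9]>>C[S:2][OH:9].C[Si](C)(C)C[CH:1]=[CH2:7]`. As drawn, from left to right, this step is a sulfoxide syn elimination.

The one starting molecule is `C[Si](C)(C)C[CH2:1][CH2:7][S@:2](C)=[O:9]`, an open chain with no ring in it. At one end of the chain sits the sulfur S2, a stereocentre as drawn. It carries a methyl group, the oxygen O9 by a double bond, and the methylene carbon C7. C7 bears two hydrogens and is joined to S2 on one side and to C1 on the other. C1 is also a methylene carbon: it carries H1, one further hydrogen and a third methylene group. That third methylene group is bonded to silicon, and the silicon bears three methyl groups. The chain therefore runs from sulfur through three methylene carbons to the trimethylsilyl group, with one carbon between C1 and silicon.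

Traced along the drawn bonds, the reacting atoms make one unbroken line: H1, C1, C7, S2, O9. Two bonds break, H1-C1 and C7-S2, and one bond forms, H1-O9. C1-C7 rises to a double bond. The methyl group on sulfur, the silicon and the methyl groups on silicon all keep their bonds as drawn.

One molecule gives two. The new carbon-carbon double bond stands in `[CH2:7]=[CH:1]C[Si](C)(C)C`, allyltrimethylsilane, with the trimethylsilylmethyl group on C1 and C7 as a terminal methylene end. The other product is `C[S:2][OH:9]`, where O9 bears the former H1 and a single bond to S2, and S2 bears its methyl group and O9.

Counted from the reactant at its lowest located minimum; in this class one molecule passes through the saddle point; all at B3LYP-D3(BJ)/def2-SVP in the gas phase, the geometries and harmonic frequencies too. The energy that vibrations keep at absolute zero, the zero-point energy, differs between starting point and saddle point: that difference is added. In electronic energy 25.0 kcal/mol, with zero-point energy 20.5 kcal/mol: this reaction's correction comes to -4.5 kcal/mol. In the 66 reactions counted for this class the median correction is -4.0 kcal/mol, four in five from -4.3 kcal/mol to -3.6 kcal/mol. What to try on a further reaction of the class: take off 4.0 kcal/mol, allow a margin of 0.4 kcal/mol; at least four cases in five stayed inside that. 25.0 kcal/mol less 4.0 kcal/mol leaves 21.0 kcal/mol; computed: 20.5 kcal/mol; the gap, 0.5 kcal/mol, lies outside the margin.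

How often such an estimate holds was counted on some computed cases of the class; for further cases it may hold less often.

B3LYP-D3(BJ)/def2-SVP puts this step's electronic barrier too low: on the same geometries ωB97M-V/def2-TZVP gives 35.4 kcal/mol.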